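`CC(C)/[CH:3]=[S+:8]/[O-:1].CC/[CH:2]=[CH:5]/C`

The bonds to be made are C3-C2 and O1-C5, in the reaction `CC(C)/[CH:3]=[S+:8]/[O-:1].CC/[CH:2]=[CH:5]/C>>CC[C@@H:2]1[C@@H:3](C(C)C)[S:8][O:1][C@H:5]1C`. As drawn, from left to right, this step is a 1,3-dipolar cycloaddition of a sulfine (a thiocarbonyl oxide) to an alkene. This sulfine has two forms, and this step starts from the one with the larger group on carbon across from the oxygen; its barrier and reaction energy count from that form alone. The sulfine `CC(C)/[CH:3]=[S+:8]/[O-:1]` is a chain of three atoms, C3, S8 and O1. C3 carries one hydrogen and an isopropyl group and is joined to S8 by a double bond; S8 bears the formal positive charge and O1 the formal negative charge. The alkene `CC/[CH:2]=[CH:5]/C` has its double bond between C2 and C5. C2 carries one hydrogen and an ethyl group, C5 carries one hydrogen and a methyl group, and the ethyl and methyl groups stand trans across the double bond. In the same step, C3-S8 drops to a single bond and C2-C5 drops to a single bond. The product `CC[C@@H:2]1[C@@H:3](C(C)C)[S:8][O:1][C@H:5]1C` holds a new five-membered ring of C2, C3, S8, O1 and C5, with no formal charge on S8 or O1, and C2, C3 and C5 are stereocentres as drawn. In this class two molecules meet at the saddle point; level, geometries and harmonic frequencies: B3LYP-D3(BJ)/def2-SVP, gas phase; both barriers count from the separated molecules. A barrier with zero-point energy is the electronic barrier plus the change in the energy that vibrations retain at absolute zero. This step's barrier: 8.1 kcal/mol in electronic energy, 9.7 kcal/mol with zero-point energy; the correction is +1.6 kcal/mol. Four in five of 491 counted steps of the class show a correction from +1.3 kcal/mol to +1.8 kcal/mol, median +1.5 kcal/mol; this step's correction lies inside that range. With only the electronic barrier of a further step in hand: add 1.5 kcal/mol, keep 0.3 kcal/mol as margin; at least four of five counted steps lay inside. For this step the sum is 9.6 kcal/mol, the computed barrier 9.7 kcal/mol: a gap of 0.1 kcal/mol, inside the margin. The def2-SVP basis is too small for the bonds of oxidised sulfur. This step's electronic barrier is better taken from ωB97M-V/def2-TZVP, which on the same geometries gives 18.7 kcal/mol.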